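How much of the new ring bond has to exist when this open chain crosses its saddle point? Look at the reaction as drawn: `C[C:5]#[N+:4][N-:8]/[CH:6]=[N:3]/c1ccco1>>C[c:5]1[n:4][n:8][cH:6][n:3]1-c1ccco1`. As drawn, from left to right, this step is a ring closure of an N-imidoyl nitrile imine to a 4H-1,2,4-triazole.

Read the left side with me. C5 carries the methyl group and is triple-bonded to N4, which bears the formal positive charge. N4 is joined to N8, which bears the formal negative charge. N8 is joined to C6, and C6 is double-bonded to N3, which holds the furan ring. Now the right side: a five-membered ring. The furan ring still stands on N3, the methyl group still on C5.

What has to happen? The two ends of the chain must join, so C5-N3 forms, and nothing breaks. Two questions are open. How far have the bonds moved at the transition state? And does either end of the new bond change its charge on the way?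

The charges are IAO charges and the bond orders are of Wiberg's kind, in the IAO basis, at B3LYP-D3(BJ)/def2-SVP. Take the forming bond. The optimised transition state has C5-N3 measuring 2.42 Å at the transition state and a C5-N3 bond order of 0.19. For comparison, take C5-N3 measuring 1.39 Å at the product end of the path. C5-N3 has covered 12% of the way to its product bond order at the transition state. What of the chain around it? The same structure shows an N8-C6 bond order of 1.28, a C5-N4 bond order of 2.28 and a C6-N3 bond order of 1.57.

Where on the path does that put you? This is an early transition state. And the timing of the bond changes? Along the path the bonds change in one stage.

Now the charges. Start from C5 with a charge of 0.10 e at the reactant end of the path and N3 with a charge of -0.36 e. Set beside them C5 with a charge of 0.17 e at the transition state and N3 with a charge of -0.34 e.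

So how high is the climb? What follows is electronic energy at ωB97M-V/def2-TZVP on geometries from B3LYP-D3(BJ)/def2-SVP in the gas phase wherever nothing else is named, with each barrier counted from the minimum at the reactant end of the path. The calculation gives a 4.9 kcal/mol barrier in electronic energy above the minimum at the reactant end of the path at ωB97M-V/def2-TZVP//B3LYP-D3(BJ)/def2-SVP in the gas phase. What does a polar continuum do? Going from the gas phase to the SMD (solvation model based on density) continuum model of acetonitrile at B3LYP-D3(BJ)/def2-SVP, in electronic energy, moves the barrier, counted from the minimum at the reactant end of the path, by 0.8 kcal/mol, which counts as about the same.

And where does the step end? The path closes with a reaction energy of -52.8 kcal/mol in electronic energy between the minima at the two ends of the path at ωB97M-V/def2-TZVP//B3LYP-D3(BJ)/def2-SVP in the gas phase.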